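`C/[N:4]=[CH:6]/[CH:2]=[C:7](/c1ccccc1F)[CH3:1]>>C[NH:4]/[CH:6]=[CH:2]\[C:7](c1ccccc1F)=[CH2:1]`

`C/[N:4]=[CH:6]/[CH:2]=[C:7](/c1cccc([N+](=O)[O-])c1)[CH3:1]>>C[NH:4]/[CH:6]=[CH:2]\[C:7](c1cccc([N+](=O)[O-])c1)=[CH2:1]`

The pair shown is made of two reactions of a single class: each time, from left to right as drawn, a [1,5] sigmatropic shift of hydrogen from a methyl group, cis to the imine carbon and facing the lone pair of nitrogen, to the nitrogen of a 1-azadiene, giving a dienamine.

The 2-fluorophenyl member and the 3-nitrophenyl member share one reacting chain, N4, C6, C2, C7 and C1, and one reacting hydrogen, H1. On the left-hand side of each reaction stands the azadiene: N4 carries a methyl group and is doubly bonded to C6, C6 is singly bonded to C2, C2 is doubly bonded to C7, and C7 carries a benzene ring and the methyl group C1, to which H1 belongs. On the right-hand side stands the dienamine: N4 carries the former H1 beside its methyl group, and C1 is a methylene end. H1-N4 forms and H1-C1 breaks. C1-C7 rises to a double bond and C2-C6 rises to a double bond. C7-C2 drops to a single bond and C6-N4 drops to a single bond. The one group that is changed is the aryl group on C7: 2-fluorophenyl in the 2-fluorophenyl member, 3-nitrophenyl in the 3-nitrophenyl member. On both sides of each reaction this group is bonded directly to C7, an atom whose bonds change. The fluorine of the 2-fluorophenyl member stands on the ring carbon adjacent to the ring carbon bonded to C7. The nitro group of the 3-nitrophenyl member stands on a ring carbon with one ring carbon between it and that atom.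

A difference of 1.0 kcal/mol or less is too close to call; above that, the lower reaction energy is the more negative or less positive one; at neither level is a structure relaxed again: reactants and products stand as optimised at B3LYP-D3(BJ)/def2-SVP; gas phase and electronic energy are common to the four reaction energies; right-hand side less left-hand side, taken between the reactant and the product, each at its lowest located minimum: that is either member's reaction energy.

At B3LYP/def2-SVP, 5.3 kcal/mol is computed as the reaction energy of the 2-fluorophenyl member, 2.5 kcal/mol as that of the 3-nitrophenyl member, so that the 3-nitrophenyl member lies 2.8 kcal/mol lower.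

For the reaction energy at B3LYP-D3(BJ)/def2-SVP the calculation returns 3.1 kcal/mol for the 2-fluorophenyl member and 2.0 kcal/mol for the 3-nitrophenyl member; the two differ by 1.1 kcal/mol, with the 3-nitrophenyl member the lower.

Run the 3-nitrophenyl member's reaction forwards and the 2-fluorophenyl member's backwards, on paper: the energy of that exchange is the 3-nitrophenyl member's reaction energy less the 2-fluorophenyl member's.

From B3LYP/def2-SVP to B3LYP-D3(BJ)/def2-SVP, -2.2 kcal/mol is the shift of the 2-fluorophenyl member's reaction energy and -0.5 kcal/mol that of the 3-nitrophenyl member's; that takes the difference from -2.8 kcal/mol to -1.1 kcal/mol: a change of 1.7 kcal/mol.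

The count for this class covers 163 pairs built from 135 reactions: a pair's difference changes by a median of 0.3 kcal/mol, against 0.5 kcal/mol for a reaction energy alone, both as sizes; in eight pairs out of ten the change is 1.1 kcal/mol or less; for the 123 pairs that can be ranked at B3LYP/def2-SVP, the ranking at B3LYP-D3(BJ)/def2-SVP is the same in 104, reversed in none and too close to call in 19; this pair is one of the pairs counted for the class.

If a further pair from the class is to be judged, take the difference as it stands at B3LYP/def2-SVP and use that value at B3LYP-D3(BJ)/def2-SVP: eight pairs out of ten stay within 1.1 kcal/mol; the lower member stays the lower in 104 of 123 pairs that can be ranked; for a single reaction energy the median shift is 0.5 kcal/mol: above a difference's 0.3 kcal/mol, yet under twice that; whether either level is right in itself, these counts do not say.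

Held against that rule, this pair's difference changes by 1.7 kcal/mol, outside the rule's 1.1 kcal/mol; the ranking is the same both times: the 3-nitrophenyl member lies lower at B3LYP/def2-SVP and at B3LYP-D3(BJ)/def2-SVP.

How often such an estimate holds was counted on some computed cases of the class; for further cases it may hold less often.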